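`CC(=O)[N-:5]/[N+:7](C)=[N:1]/C.C[CH:3]=[CH2:6]`

Two new bonds form here, N1-C3 and N5-C6. N1-N7 drops to a single bond, and so does C3-C6. Start from `C/[N:1]=[N+:7](\C)[N-:5]C(C)=O`: N5 carries the acetyl group and a negative formal charge, N7 carries a methyl group and a positive formal charge, and N1 carries a methyl group and is double-bonded to N7. The partner is `[CH2:6]=[CH:3]C`, with a methyl group on C3 and C6 as its methylene end. N1 joins C3 and N5 joins C6, which closes the five-membered ring of `CC(=O)N1C[C@@H](C)N(C)N1C`.

The step runs through an endo transition state. That saddle point and the minima on both sides were optimised at B3LYP-D3(BJ)/def2-SVP, and every other level in these notes is a single point on those geometries. Open questions for later me: how high is the barrier at each level, what is the reaction energy at each level, and how many units separate each level from the geometry's own?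

For bookkeeping, energies are given in electronic energy at B3LYP-D3(BJ)/def2-SVP in the gas phase, unless something else is named, and a barrier is counted from the separated molecules. The reference for everything below is a barrier in electronic energy above the separated molecules at B3LYP-D3(BJ)/def2-SVP in the gas phase that comes to 7.7 kcal/mol. Beside it stands a reaction energy of -44.9 kcal/mol in electronic energy between the separate, relaxed molecules of the two sides at B3LYP-D3(BJ)/def2-SVP in the gas phase.

What about the dispersion term? With that term removed, the calculation has a barrier in electronic energy above the separated molecules at B3LYP/def2-SVP//B3LYP-D3(BJ)/def2-SVP in the gas phase that comes to 16.6 kcal/mol. Next comes a reaction energy of -36.7 kcal/mol in electronic energy between the separate, relaxed molecules of the two sides at B3LYP/def2-SVP//B3LYP-D3(BJ)/def2-SVP in the gas phase. At B3LYP-D3(BJ)/def2-SVP, in electronic energy, the D3(BJ) dispersion term lowers the barrier, counted from the separated molecules, by 8.9 kcal/mol.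

Now the basis set. Swapping it brings a barrier in electronic energy above the separated molecules at B3LYP-D3(BJ)/def2-TZVP//B3LYP-D3(BJ)/def2-SVP in the gas phase that comes to 13.3 kcal/mol. For the whole step there is a reaction energy of -35.7 kcal/mol in electronic energy between the separate, relaxed molecules of the two sides at B3LYP-D3(BJ)/def2-TZVP//B3LYP-D3(BJ)/def2-SVP in the gas phase. Going from B3LYP-D3(BJ)/def2-SVP to B3LYP-D3(BJ)/def2-TZVP//B3LYP-D3(BJ)/def2-SVP, in electronic energy in the gas phase, raises the barrier, counted from the separated molecules, by 5.6 kcal/mol.

And another functional on the original basis set? On those geometries the calculation yields a barrier in electronic energy above the separated molecules at PBE0-D3(BJ)/def2-SVP//B3LYP-D3(BJ)/def2-SVP in the gas phase that comes to 6.6 kcal/mol. Its partner number is a reaction energy of -53.2 kcal/mol in electronic energy between the separate, relaxed molecules of the two sides at PBE0-D3(BJ)/def2-SVP//B3LYP-D3(BJ)/def2-SVP in the gas phase. Going from B3LYP-D3(BJ)/def2-SVP to PBE0-D3(BJ)/def2-SVP//B3LYP-D3(BJ)/def2-SVP, in electronic energy in the gas phase, lowers the barrier, counted from the separated molecules, by 1.1 kcal/mol.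

That leaves a level with a different functional and a different basis set at once. Here the calculation arrives at a barrier in electronic energy above the separated molecules at ωB97X-D/6-311+G(d,p)//B3LYP-D3(BJ)/def2-SVP in the gas phase that comes to 13.4 kcal/mol. The step comes with a reaction energy of -47.4 kcal/mol in electronic energy between the separate, relaxed molecules of the two sides at ωB97X-D/6-311+G(d,p)//B3LYP-D3(BJ)/def2-SVP in the gas phase. Going from B3LYP-D3(BJ)/def2-SVP to ωB97X-D/6-311+G(d,p)//B3LYP-D3(BJ)/def2-SVP, in electronic energy in the gas phase, raises the barrier, counted from the separated molecules, by 5.7 kcal/mol.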